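Five atoms, one ring: that is where I start. The step as drawn is `[CH:4]#[N+:9][NH-:5].FC(F)(F)Oc1cccc([CH:6]=[O:2])c1>>FC(F)(F)Oc1cccc([C@H:6]2[NH:5][N:9]=[CH:4][O:2]2)c1`. I walk round the ring. C4, N9 and N5 come from the small partner, and C6 and O2 come from the aldehyde. The ring closes through two new bonds, C4-O2 and N5-C6. O2-C6 drops to a single bond. C4-N9 is drawn triple on the left and double on the right. The formal plus on N9 and the formal minus on N5 are gone in the product. C4, N5 and C6 each keep their hydrogen. The benzene ring and its trifluoromethoxy group stay outside the ring of five and change no drawn bond.

The step drawn here, read from left to right, is a 1,3-dipolar cycloaddition of a nitrile imine to a carbonyl group.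

Now my questions. How high is the barrier of this step? When I say the barrier, which number do I mean? How does that number move with the kind of energy? How does it move with the level?

I fix my terms before any number: the level is ωB97M-V/def2-TZVP//B3LYP-D3(BJ)/def2-SVP in the gas phase and the energies are given in electronic energy, unless something else is named; a barrier is counted from the complex of the two partners. In the calculation, the saddle point carries a 12.7 kcal/mol barrier in electronic energy above the complex of the two partners at ωB97M-V/def2-TZVP//B3LYP-D3(BJ)/def2-SVP in the gas phase. That is my starting point, and I go through the kinds of energy one at a time.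

I now write down a 13.2 kcal/mol barrier in electronic energy with zero-point energy above the complex of the two partners at ωB97M-V/def2-TZVP//B3LYP-D3(BJ)/def2-SVP in the gas phase. Going from electronic energy to electronic energy with zero-point energy at B3LYP-D3(BJ)/def2-SVP in the gas phase moves the barrier, counted from the complex of the two partners, by 0.5 kcal/mol, which counts as about the same.

I move one stop on. Here the saddle point carries a 12.1 kcal/mol barrier in enthalpy above the complex of the two partners at ωB97M-V/def2-TZVP//B3LYP-D3(BJ)/def2-SVP in the gas phase. Going from electronic energy to enthalpy at B3LYP-D3(BJ)/def2-SVP in the gas phase moves the barrier, counted from the complex of the two partners, by 0.6 kcal/mol, which counts as about the same.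

The activation quantity that enters a rate constant is the gap between the saddle point and the minimum it starts from, with the thermal and entropy terms counted in. I write down a 14.9 kcal/mol barrier in free energy (harmonic, 1 atm) above the complex of the two partners at ωB97M-V/def2-TZVP//B3LYP-D3(BJ)/def2-SVP in the gas phase. Going from electronic energy to free energy (harmonic, 1 atm) at B3LYP-D3(BJ)/def2-SVP in the gas phase raises the barrier, counted from the complex of the two partners, by 2.2 kcal/mol.

Then I turn to the low modes. Their treatment gives a 14.5 kcal/mol barrier in free energy (low modes after Grimme, 1 atm) above the complex of the two partners at ωB97M-V/def2-TZVP//B3LYP-D3(BJ)/def2-SVP in the gas phase. Going from electronic energy to free energy (low modes after Grimme, 1 atm) at B3LYP-D3(BJ)/def2-SVP in the gas phase raises the barrier, counted from the complex of the two partners, by 1.8 kcal/mol.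

The standard state is my final switch. I change it and have a 14.9 kcal/mol barrier in free energy (harmonic, 1 M) above the complex of the two partners at ωB97M-V/def2-TZVP//B3LYP-D3(BJ)/def2-SVP in the gas phase. I change it with the low modes treated as before and have a 14.5 kcal/mol barrier in free energy (low modes after Grimme, 1 M) above the complex of the two partners at ωB97M-V/def2-TZVP//B3LYP-D3(BJ)/def2-SVP in the gas phase.

Now I keep the geometries and swap the level. The barrier in electronic energy above the complex of the two partners in the gas phase, always with the saddle point and the minima on both sides as optimised at B3LYP-D3(BJ)/def2-SVP, comes to 13.2 kcal/mol at B3LYP-D3(BJ)/def2-SVP, 12.4 kcal/mol at B3LYP-D3(BJ)/6-31G(d), 14.1 kcal/mol at M06-2X/6-311+G(d,p), 11.6 kcal/mol at PBE0-D3(BJ)/def2-SVP and 12.7 kcal/mol at ωB97M-V/def2-TZVP. I take the shifts one by one. In electronic energy in the gas phase, the change from B3LYP-D3(BJ)/def2-SVP to B3LYP-D3(BJ)/6-31G(d)//B3LYP-D3(BJ)/def2-SVP moves the barrier, counted from the complex of the two partners, by 0.8 kcal/mol, which counts as about the same. In electronic energy in the gas phase, the change from B3LYP-D3(BJ)/def2-SVP to M06-2X/6-311+G(d,p)//B3LYP-D3(BJ)/def2-SVP moves the barrier, counted from the complex of the two partners, by 0.9 kcal/mol, which counts as about the same. In electronic energy in the gas phase, the change from B3LYP-D3(BJ)/def2-SVP to PBE0-D3(BJ)/def2-SVP//B3LYP-D3(BJ)/def2-SVP lowers the barrier, counted from the complex of the two partners, by 1.6 kcal/mol.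

That leaves the far end of the path, the closed ring. The step has a reaction energy of -38.9 kcal/mol in electronic energy between the minima at the two ends of the path at B3LYP-D3(BJ)/def2-SVP in the gas phase. The path shows a reaction energy of -48.4 kcal/mol in electronic energy between the minima at the two ends of the path at ωB97M-V/def2-TZVP//B3LYP-D3(BJ)/def2-SVP in the gas phase.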